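What is drawn here? That is the forecaster's first thought on seeing the two structures. They are `C1CC1/[CH:1]=[CH:4]\[O:9][CH2:2][C:3]#[CH:6]>>C1CC1[C@@H:1]([CH:6]=[C:3]=[CH2:2])[CH:4]=[O:9]`.

As drawn, from left to right, this step is a propargyl Claisen-type [3,3]-sigmatropic rearrangement to an allene.

On the left, C1 carries the cyclopropyl ring and is double-bonded to C4. C4 is bonded to O9, O9 to the methylene carbon C2, and C2 to C3, which is triple-bonded to the terminal carbon C6. On the right, C1 carries the cyclopropyl ring, the aldehyde carbon C4 and the allene end C6. C1-C6 forms and O9-C2 breaks. C4-O9 rises to a double bond, C1-C4 drops to a single bond, C2-C3 rises to a double bond and C3-C6 drops to a double bond.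

How would these atoms move? The forecaster pictured C1, C4, O9, C2, C3 and C6 as one ring of six atoms in a single shift.

How long would the two bonds be at the transition state? The forecaster reasoned that the oxygen lone pair and the developing carbonyl at C4 should ease a partly dissociated ether. The forecaster judged C6 a poor partner because the new bond would have to bend a linear carbon inward. It expected C1-C6 to stay long and O9-C2 to be stretched as well.

How high would the barrier be? The forecaster reasoned that the alkyne terminus should raise it somewhat and that the cyclopropyl group on C1 should lower it a little through donation into partial positive or radical character at C1.

What would the transition state look like? The forecaster pictured both bonds roughly midway between their reactant and product values and concluded that the transition state should be central.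

Now the calculation, and C1-C6. In the product the optimised structure has C1-C6 at 1.52 Å at the product end of the path, and the transition state has C1-C6 at 2.29 Å at the transition state. The forecast of 2.20 Å for C1-C6 is 0.09 Å shorter than the calculated value and counts as a hit.

And O9-C2, the bond that breaks? The reactant has O9-C2 at 1.41 Å at the reactant end of the path, and the transition state has O9-C2 at 1.85 Å at the transition state. The forecast of 1.95 Å for O9-C2 is 0.10 Å longer than the calculated value and counts as a hit.

For the electrons in these bonds, the charges are IAO charges and the bond orders are of Wiberg's kind, in the IAO basis, at B3LYP-D3(BJ)/def2-SVP. How far have the two bonds come at the transition state? The computed structure has a bond order of 0.28 for C1-C6 at the transition state and a bond order of 0.49 for O9-C2. C1-C6 has covered 29% of the way to its product bond order, and O9-C2 has covered 49% of the way to its product bond order. The two forming and breaking bonds have made 39% of their change in bond order on average. The blind forecast that the transition state would be central does not hold: the transition state is early.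

What of C4-O9, C2-C3, C1-C4 and C3-C6? The transition state has a bond order of 1.36 for C4-O9 at the transition state, a bond order of 1.37 for C2-C3 and a bond order of 1.48 for C1-C4. It also has a bond order of 2.47 for C3-C6.

What do the atoms of the breaking bond carry? The reactant has O9 with a charge of -0.33 e at the reactant end of the path, and the transition state has O9 with a charge of -0.41 e at the transition state. The reactant has C2 with a charge of -0.04 e at the reactant end of the path, and the transition state has C2 with a charge of -0.13 e at the transition state.

What moves in the mode that crosses the top? The transition state has a single imaginary frequency of 480i cm-1. Of the stretching of the two forming and breaking bonds in the imaginary mode, C1-C6 makes up 41%, and of the stretching of the two forming and breaking bonds in the imaginary mode, O9-C2 makes up 59%.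

That leaves the energies. Energies are given in electronic energy at ωB97M-V/def2-TZVP//B3LYP-D3(BJ)/def2-SVP in the gas phase, unless something else is named, and a barrier is counted from the reactant at its lowest located minimum.

Where do the two sides stand against each other? The calculation gives a -22.3 kcal/mol reaction energy in electronic energy between the separate, relaxed molecules of the two sides at ωB97M-V/def2-TZVP//B3LYP-D3(BJ)/def2-SVP in the gas phase.

What does a surrounding medium do to the barrier? Going from the gas phase to the SMD (solvation model based on density) continuum model of toluene at B3LYP-D3(BJ)/def2-SVP, in electronic energy, moves the barrier, counted from the reactant at its lowest located minimum, by 0.0 kcal/mol, which counts as about the same. Going from the gas phase to the SMD (solvation model based on density) continuum model of acetonitrile at B3LYP-D3(BJ)/def2-SVP, in electronic energy, moves the barrier, counted from the reactant at its lowest located minimum, by 0.4 kcal/mol, which counts as about the same.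

How high is the barrier itself? The barrier in electronic energy above the reactant at its lowest located minimum in the gas phase, always with the saddle point and the minima on both sides as optimised at B3LYP-D3(BJ)/def2-SVP, comes to 27.0 kcal/mol at B3LYP-D3(BJ)/def2-SVP, 24.4 kcal/mol at B3LYP-D3(BJ)/6-31G(d), 28.2 kcal/mol at PBE0-D3(BJ)/def2-TZVP, 33.4 kcal/mol at ωB97X-D/def2-SVP and 32.1 kcal/mol at ωB97M-V/def2-TZVP. The blind forecast of 29.0 kcal/mol for the barrier in electronic energy above the reactant at its lowest located minimum at ωB97M-V/def2-TZVP//B3LYP-D3(BJ)/def2-SVP in the gas phase lies 3.1 kcal/mol under the calculated value.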